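`COC(=O)[CH:8]=[N+:3]=[N-:1].CS(=O)(=O)[C:2]#[N:6]>>COC(=O)[C@H:8]1[N:3]=[N:1][N:6]=[C:2]1S(C)(=O)=O`

`[CH2:8]=[N+:3]=[N-:1].CS(=O)(=O)[C:2]#[N:6]>>CS(=O)(=O)[C:2]1=[N:6][N:1]=[N:3][CH2:8]1`

Read from left to right, both reactions drawn here are of one class: each is a 1,3-dipolar cycloaddition of a diazo compound to a cyano group.

The two structures differ at one position: the group on C8, which is a methoxycarbonyl group in the methoxycarbonyl member and a hydrogen atom in the hydrogen member. C8 is the carbon end of the diazo unit and also carries one hydrogen in each member; N3 is the middle nitrogen, formally positive, and N1 the terminal nitrogen, formally negative. The diazo compound is methyl diazoacetate in the methoxycarbonyl member and diazomethane in the hydrogen member. The partner in both is methanesulfonyl cyanide, whose cyano group has C2 bonded to the sulfur of a methylsulfonyl group and N6 at its end. In both reactions two bonds form, C8-C2 and N1-N6. None breaks as drawn: C8-N3 drops to a single bond, and the C2-N6 triple bond becomes a double bond. The varied group sits directly on an atom that gains a bond. Each product is a five-membered ring of C8, N3, N1, N6 and C2, with a double bond between N3 and N1, another between N6 and C2, and the methylsulfonyl group on C2. In the ring, C8 bears a hydrogen and the methoxycarbonyl group in the methoxycarbonyl member's product, and two hydrogens in the hydrogen member's.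

For either member a barrier is the height above the separated molecules; no structure is optimised anew for either level: the geometries are those of B3LYP-D3(BJ)/def2-SVP; two barriers that lie 1.0 kcal/mol or less apart count as too close to call; the kind of energy and the medium stay the same throughout: electronic energy, in the gas phase. At M06-2X/def2-TZVP the calculation gives 12.9 kcal/mol for the methoxycarbonyl member and 4.6 kcal/mol for the hydrogen member; the hydrogen member's is the lower by 8.3 kcal/mol. The methoxycarbonyl member comes to a barrier of 11.8 kcal/mol at ωB97M-V/def2-TZVP, the hydrogen member to one of 4.9 kcal/mol; between the two lies a gap of 6.9 kcal/mol, the hydrogen member being the lower. Going from M06-2X/def2-TZVP to ωB97M-V/def2-TZVP, the barrier of the methoxycarbonyl member moves by -1.1 kcal/mol, that of the hydrogen member by +0.3 kcal/mol; the hydrogen member's barrier less the methoxycarbonyl member's makes a gap of -8.3 kcal/mol before the change and of -6.9 kcal/mol after, a move of 1.4 kcal/mol. Among 47 counted pairs that 39 reactions of the class form, a gap moves by 0.4 kcal/mol in the median where a barrier moves by 1.3 kcal/mol (sizes alone), and by 1.2 kcal/mol or less in eight pairs of ten; the order that is called at M06-2X/def2-TZVP, in 37 pairs, stands at ωB97M-V/def2-TZVP in 35, is turned round in none and is too close to call in 2; the count holds this pair too. As for a further pair of this class, take the gap at M06-2X/def2-TZVP as the estimate of the gap at ωB97M-V/def2-TZVP, usually to within 1.2 kcal/mol; a single barrier is another matter: its median move, 1.3 kcal/mol, is at least twice the gap's, 0.4 kcal/mol; none of these numbers says how accurate either level is. This pair's own move of the gap, 1.4 kcal/mol, lies beyond the 1.2 kcal/mol of eight in ten; the order of the two holds, with the hydrogen member the lower at M06-2X/def2-TZVP as at ωB97M-V/def2-TZVP.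

How often such an estimate holds was counted on some computed cases of the class; for further cases it may hold less often.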